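On seeing `CN(C)C(=O)[CH:3]=[N+:7]=[N-:5].c1coc([C:4]#[CH:8])n1>>CN(C)C(=O)[C@@H:3]1[N:7]=[N:5][C:4](c2ncco2)=[CH:8]1`, the forecaster reasoned that the two molecules should both be electron-poor.

The step drawn here, read from left to right, is a 1,3-dipolar cycloaddition of a diazo compound to an alkyne.

Partner A is `CN(C)C(=O)[CH:3]=[N+:7]=[N-:5]`, which bears C3, N5 and N7, and partner B is `[CH:8]#[C:4]c1ncco1`, which bears C4 and C8. Reading the drawing for myself: C3 carries the dimethylamide group and one hydrogen, C4 carries the oxazole ring, and C8 is the terminal alkyne carbon with its hydrogen. Two bonds form, C3-C8 and N5-C4, and C3, N7, N5, C4 and C8 close into a five-membered ring. C3-N7 drops to a single bond, and C4-C8 drops from a triple to a double bond.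

Now the rest of the forecaster's reasoning, which I want down before any number. The forecaster thought the amide carbonyl would pull electron density out of the diazo unit and lower the highest occupied orbital of the dipole. The forecaster judged the oxazole to be an electron-withdrawing group as well. The forecaster concluded that the frontier orbital gap should be not especially small. It expected the association energy of the complex to add to a barrier counted from that complex. The forecaster reasoned that C3 should be the nucleophilic end of the dipole. It reasoned that C8 should be the more electrophilic alkyne carbon. From that one would expect C3-C8 to be the more advanced bond at the saddle point, with N5-C4 lagging. The saddle point was thought to be early because both forming bonds should still be far from their product values.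

Now the computed structures, starting at the C3 end. The saddle point carries a single imaginary frequency of 465i cm-1, and the path runs in one stage. The optimised structure has C3-C8 at 2.10 Å at the transition state. The forecast of 2.20 Å for C3-C8 was 0.10 Å too long, which counts as a hit. For the closed ring the figure is C3-C8 at 1.49 Å at the product end of the path.

Over at the nitrogen end, the saddle point holds N5-C4 at 2.50 Å at the transition state. The forecast of 2.60 Å for N5-C4 was 0.10 Å too long, which counts as a hit. The ring itself has N5-C4 at 1.43 Å at the product end of the path.

Next, the motion across the saddle: of the stretching of the two forming bonds in the imaginary mode, C3-C8 makes up 71%, while of the stretching of the two forming bonds in the imaginary mode, N5-C4 makes up 29%.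

A definition I need from here on: by bond order is meant the Wiberg bond order in the IAO basis, by charge the IAO charge, at B3LYP-D3(BJ)/def2-SVP. How far have the bonds come? The saddle point shows a bond order of 0.38 for C3-C8 at the transition state and a bond order of 0.20 for N5-C4. The bonds of the original dipole and alkyne stand at a bond order of 1.25 for C3-N7, a bond order of 2.47 for C8-C4 and a bond order of 2.32 for N7-N5. In terms of progress, C3-C8 has covered 36% of the way to its product bond order, and N5-C4 has covered 18% of the way to its product bond order. The two forming bonds have made 27% of their change in bond order on average.

Where does that leave the saddle point on the path? The blind forecast that the transition state would be early holds: the saddle point is early. The two forming bonds at this point give a synchronicity of 0.67 at the transition state.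

The frontier orbitals come next, partner by partner. On the ladder stand the HOMO of partner A at -6.5 eV at B3LYP-D3(BJ)/def2-SVP and the LUMO of partner A at -1.9 eV at B3LYP-D3(BJ)/def2-SVP. Beside them stand the HOMO of partner B at -6.8 eV at B3LYP-D3(BJ)/def2-SVP and the LUMO of partner B at -1.3 eV at B3LYP-D3(BJ)/def2-SVP. The gap from the HOMO of partner B to the LUMO of partner A at B3LYP-D3(BJ)/def2-SVP, 4.9 eV, is smaller than the gap from the HOMO of partner A to the LUMO of partner B at B3LYP-D3(BJ)/def2-SVP, 5.2 eV.

Then the energies. What follows is electronic energy at ωB97M-V/def2-TZVP on geometries from B3LYP-D3(BJ)/def2-SVP in the gas phase wherever nothing else is named, with each barrier counted from the complex of the two partners. The step as a whole comes out with a -47.4 kcal/mol reaction energy in electronic energy between the minima at the two ends of the path at ωB97M-V/def2-TZVP//B3LYP-D3(BJ)/def2-SVP in the gas phase.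

The cost of reaching the saddle point can be split up by partner, which is worth having in my notes. The electronic distortion energy of partner B at B3LYP-D3(BJ)/def2-SVP in the gas phase, 8.4 kcal/mol, is smaller than that of partner A, 19.9 kcal/mol. Against that stands an electronic interaction energy of -15.1 kcal/mol between the two distorted partners at the transition state at B3LYP-D3(BJ)/def2-SVP in the gas phase. The 19.9 kcal/mol of electronic energy to distort partner A, the 8.4 kcal/mol of electronic energy to distort partner B and the electronic interaction energy of -15.1 kcal/mol between them add up to the barrier of 13.2 kcal/mol in electronic energy above the separated molecules at B3LYP-D3(BJ)/def2-SVP in the gas phase.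

Continuum solvent comes in here, one polar and one nonpolar medium. Going from the gas phase to a conductor-like polarizable continuum model of acetonitrile at B3LYP-D3(BJ)/def2-SVP, in electronic energy, raises the barrier, counted from the separated molecules, by 2.2 kcal/mol. Going from the gas phase to the SMD (solvation model based on density) continuum model of toluene at B3LYP-D3(BJ)/def2-SVP, in electronic energy, moves the barrier, counted from the separated molecules, by 0.4 kcal/mol, which counts as about the same.

One number remains, the height of the step itself. The calculation arrives at a barrier in electronic energy above the complex of the two partners at ωB97M-V/def2-TZVP//B3LYP-D3(BJ)/def2-SVP in the gas phase that comes to 23.1 kcal/mol. The blind forecast of 15.0 kcal/mol for the barrier in electronic energy above the complex of the two partners at ωB97M-V/def2-TZVP//B3LYP-D3(BJ)/def2-SVP in the gas phase was 8.1 kcal/mol too low.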